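The forecaster could see the structures, the bonds that change, the level and the medium. It could see no computed number: no energy, no length, no bond order. So I begin where it began, with the drawing. The step is this: `N#Cc1ccc([S@:2](=O)[O:6][CH2:3][CH:9]=[CH2:7])cc1>>N#Cc1ccc([S@@:2](=O)([CH2:7][CH:9]=[CH2:3])=[O:6])cc1`. The step drawn here, read from left to right, is a [2,3] rearrangement of an allyl sulfinate to an allyl sulfone.

I read the left side. S2 bears the aryl ring, one doubly bound oxygen and O6. The cyano group stands para to S2 on that ring. O6 is joined to C3, C3 to C9, and C9 is double-bonded to C7. Now the right side. S2 is joined to C7, and O6 is doubly bound to S2. The allyl chain is attached through its other end. So I commit to the changes. C7-S2 forms. C3-O6 breaks. C7-C9 drops to a single bond. C9-C3 rises to a double bond.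

Now the forecast. The forecaster pictured S2, O6, C3, C9 and C7 as a cyclic transition state of five atoms. It reasoned that the cyano group would draw electron density from sulfur. It expected this to make the sulfinate a better leaving group. The forecaster thought the same group would also weaken the sulfur lone pair as a nucleophile toward C7. It judged that these two effects would partly cancel. The barrier should then lie close to that of a plain aryl allyl sulfinate, with a slight net lowering. The forecaster assumed the sulfone to be far more stable than the sulfinate ester. It reasoned that so strongly exothermic a step should shift its transition state toward the reactant. C3-O6 would be stretched but still unsevered. C7-S2 would be only beginning to form, at a distance well beyond the final sulfone bond. The forecaster concluded that the transition state would be early.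

I turn to the calculation. Energy comes next, and I fix the convention once: unless something else is named, an energy here is an electronic energy at ωB97M-V/def2-TZVP on geometries from B3LYP-D3(BJ)/def2-SVP in the gas phase, and a barrier is counted from the reactant at its lowest located minimum. The climb comes out as a 36.7 kcal/mol barrier in electronic energy above the reactant at its lowest located minimum at ωB97M-V/def2-TZVP//B3LYP-D3(BJ)/def2-SVP in the gas phase. The blind forecast of 27.0 kcal/mol for the barrier in electronic energy above the reactant at its lowest located minimum at ωB97M-V/def2-TZVP//B3LYP-D3(BJ)/def2-SVP in the gas phase was 9.7 kcal/mol too low. For the two sides of the step I note a -10.7 kcal/mol reaction energy in electronic energy between the separate, relaxed molecules of the two sides at ωB97M-V/def2-TZVP//B3LYP-D3(BJ)/def2-SVP in the gas phase.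

Now the geometry. I start with the carbon-oxygen bond. The calculation has C3-O6 at 1.44 Å at the reactant end of the path. The optimised structure of the saddle point shows C3-O6 at 2.06 Å at the transition state. The forecast of 2.05 Å for C3-O6 was 0.01 Å too short, which counts as a hit.

On to the carbon-sulfur bond. The same structure has C7-S2 at 2.52 Å. The forecast of 2.45 Å for C7-S2 was 0.07 Å too short, which counts as a hit. The sulfone end of the step carries C7-S2 at 1.84 Å at the product end of the path.

Lengths are settled. Next I ask how far the bonds have come. The charges are IAO charges and the bond orders are of Wiberg's kind, in the IAO basis, at B3LYP-D3(BJ)/def2-SVP. The saddle point carries a bond order of 0.23 for C7-S2 at the transition state and a bond order of 0.36 for C3-O6. The allyl chain and the sulfur-oxygen link carry a bond order of 1.42 for C9-C3, a bond order of 1.51 for C7-C9 and a bond order of 1.01 for O6-S2. I convert the two drawn bonds into progress. C3-O6 has made 62% of its change in bond order, and C7-S2 has made 31% of its change in bond order. At the transition state, C3-O6 is further along than C7-S2. Along the path the bonds change in one stage. I want one figure for the whole step. The two forming and breaking bonds have made 46% of their change in bond order on average at the transition state. One question is left: where does the transition state stand on the path? The blind forecast that the transition state would be early does not hold: the transition state is central.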